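The forecaster pictured a six-membered array on seeing `NC[C:9](=[O:5])O[CH2:8][CH2:1][OH:7]`: H7, O7, C1, C8, C9 and O5, with every change of bonding running around that ring. The drawn structures set the task. H7 sits on the hydroxyl oxygen O7 and ends on the carbonyl oxygen O5. The bond C8-C1 breaks, and C1 leaves with O7 as `C=O`. The bond C8-C9 forms, and the ester oxygen that already links these two carbons becomes the third member of a three-membered ring in `NCC1(O)CO1`. The labelled reaction is `NC[C:9](O[CH2:8][CH2:1][OH:7])=[O:5]>>NC[C:9]1([OH:5])O[CH2:8]1.[O:7]=[CH2:1]`.

On the barrier, the forecaster reasoned that an unactivated single bond between two carbons has to be given up. It reasoned further that C8 would have to pivot onto C9 while still tied to it through the ester oxygen. The product, a small ring with a carbon carrying both a hydroxyl group and an ether oxygen, was thought to be a poor exchange for an ester. The forecaster concluded that the products should lie well above the reactant and that the barrier should be very high. From the same energetic picture the forecaster inferred that the transition state should be late. C8-C1 was expected to be substantially stretched there, and H7 was expected to be mostly handed over, with O5-H7 only slightly beyond a normal hydroxyl bond. The amino and methylene groups beyond C9 were assumed to be spectators.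

The geometry comes before the energy. At the start of the path the calculation gives a C8-C1 distance of 1.53 Å at the reactant end of the path, and at the saddle point it gives a C8-C1 distance of 2.10 Å at the transition state. On this length, the forecast of 2.15 Å for C8-C1 came out 0.05 Å too long, which counts as a hit. The hydrogen is the next question. The calculation places H7 between its two oxygens, with an O7-H7 distance of 1.21 Å and an O5-H7 distance of 1.19 Å; the finished hydroxyl group shows an O5-H7 distance of 0.97 Å at the product end of the path. On the new bond to hydrogen, the blind forecast of 1.10 Å for O5-H7 at the transition state came out 0.09 Å too short, which counts as a hit. For the ring closure the calculation gives a C8-C9 distance of 1.75 Å, against a C8-C9 distance of 1.47 Å at the product end of the path.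

How far each bond has come is a matter of bond orders, and here charges are IAO charges and bond orders are Wiberg bond orders in the IAO basis. By the calculation, the bond order of C8-C1 at the transition state, 0.41, and that of O7-H7, 0.42, are about the same. For the two forming bonds, the bond order of O5-H7 at the transition state, 0.44, is smaller than that of C8-C9, 0.51. The two carbon-oxygen bonds of the array also respond: the calculation gives a bond order of 1.41 for C1-O7 at the transition state and a bond order of 1.31 for C9-O5. As for the course of the path, the path has a single stage, and along the path C8-C9 and O5-H7 change together. Averaged over the array, the four forming and breaking bonds have made 53% of their change in bond order on average at the transition state. On the position of the saddle point, the blind forecast that the transition state would be late does not hold: the transition state is central.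

The energies remain, and their convention is stated once: what follows is electronic energy at B3LYP-D3(BJ)/def2-SVP in the gas phase wherever nothing else is named, with each barrier counted from the minimum at the reactant end of the path. Between the two ends the calculation gives a 46.8 kcal/mol reaction energy in electronic energy between the minima at the two ends of the path at B3LYP-D3(BJ)/def2-SVP in the gas phase. For the climb to the saddle point the calculation gives a barrier of 75.1 kcal/mol in electronic energy above the minimum at the reactant end of the path at B3LYP-D3(BJ)/def2-SVP in the gas phase. On the height, the blind forecast of 68.0 kcal/mol for the barrier in electronic energy above the minimum at the reactant end of the path at B3LYP-D3(BJ)/def2-SVP in the gas phase came out 7.1 kcal/mol too low.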